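Which bonds have to be made and broken in `CC(C)(c1ccccc1Cl)[S@H+:5][SiH2-:2]>>CC(C)(c1ccccc1Cl)[S:5][SiH3:2]`? On the right Si2-H5 is a new bond, and S5-H5 is lost.

The step drawn here, read from left to right, is a shift of a hydrogen from sulfur to silicon in the Lewis adduct of a silylene with a single thiol molecule, the second half of the insertion into the S-H bond, computed in the gas phase.

What does the left side hold? One molecule, neutral overall, with two formal charges on adjacent atoms: plus on S5, minus on Si2. S5 has three bonds, and the one to H5 is among them. Si2 also has three bonds, two of them to hydrogen atoms without labels. The carbon attached to S5 bears two methyl groups and a benzene ring, and the ring has a chlorine on the carbon next to that attachment.

What does the right side hold? Again one molecule, made of the same atoms, and this one has no formal charge at any atom. S5 is a neutral sulfur with two bonds. Si2 is a neutral silicon with four bonds, three of them to hydrogen.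

Which end of the charged pair does H5 start from, and which does it end on? On the left H5 stands on the positive end, S5. On the right it stands on the atom that was the negative end, Si2.

In this class one molecule becomes another; the level is B3LYP-D3(BJ)/def2-SVP in the gas phase, for geometries and harmonic frequencies too; for both reaction energies the reactant side's energy is taken off the product side's: a difference between the reactant and the product, each at its lowest located minimum. In electronic energy the reaction energy is -41.2 kcal/mol, with zero-point energy -40.4 kcal/mol: this step's correction comes to +0.8 kcal/mol. Every vibration keeps some energy even at absolute zero, its zero-point energy, and the correction is the change of that energy; the number of molecules stays the same, so no free motion is traded for vibration: the correction comes from vibrations that have grown stiffer or softer. For the 17,607 computed steps of whatever class in which one molecule becomes another, the largest with 26 non-hydrogen atoms, the corrections centre on a median of 0.0 kcal/mol, with four in five between -0.9 kcal/mol and +1.9 kcal/mol; for a step whose class is not counted, that gives the rule by the count of molecules: the electronic reaction energy as it stands, margin 1.9 kcal/mol. In this class by itself 141 steps are counted: a median correction of +0.8 kcal/mol, with four in five from +0.7 kcal/mol to +1.0 kcal/mol; this step lies inside that range. On a further step of the class the estimate of the reaction energy with zero-point energy is its electronic reaction energy plus 0.8 kcal/mol, with a margin of 0.2 kcal/mol, that range's farthest reach from its median, which covers at least four in five of the counted steps; the two margins come from how far the corrections scatter; the error of the level itself is in neither. On this step the rule by the count of molecules adds nothing: -41.2 kcal/mol against -40.4 kcal/mol computed, 0.8 kcal/mol apart, inside the count's margin of 1.9 kcal/mol. With the class's median, -41.2 kcal/mol plus 0.8 kcal/mol, the estimate for this step, -40.4 kcal/mol, meets the computed value to the tenth; on this step the class's rule is the closer of the two.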